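Student: When somebody quotes "the barrier" of this cycloaddition, which number do they mean?

Tutor: Start with the structures. The diene `Cl[C:7]([CH:2]=[CH2:4])=[CH2:3]` carries a chlorine on its inner carbon C7, and C4 and C3 are its two methylene ends. In the quinone `O=C1C=CC(=O)[CH:6]=[C:1]1Cl` the reacting double bond joins C6, which bears a hydrogen, to C1, which bears a chlorine, and each of these two carbons sits next to a carbonyl group. In the product `O=C1C=CC(=O)[C@@H:6]2[CH2:4][CH:2]=[C:7](Cl)[CH2:3][C@:1]12Cl` C4-C6 and C3-C1 are new bonds. C2-C7 rises to a double bond. C4-C2, C7-C3 and C6-C1 each drop to a single bond. The reacting atoms form a ring of six atoms at the exo transition state.

The forecaster reasoned that the two carbonyl groups and the chlorine on C1 should make the quinone double bond a good acceptor. It thought that the chlorine on C7 would mildly deactivate the diene. The exo approach was expected to forgo a stabilising contact with the carbonyl groups, and the making of a quaternary carbon at C1 was expected to add to the cost. For the reaction energy, the forecaster argued that trading two pi bonds for two sigma bonds should release energy, but that the fused product and the lost conjugation of the quinone edge would take some of it back.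

Now the convention: energies are given in electronic energy at ωB97M-V/def2-TZVP//B3LYP-D3(BJ)/def2-SVP in the gas phase, unless something else is named, and a barrier is counted from the separated molecules. With that zero the saddle point stands for an 18.2 kcal/mol barrier in electronic energy above the separated molecules at ωB97M-V/def2-TZVP//B3LYP-D3(BJ)/def2-SVP in the gas phase. On the height of the climb, the blind forecast of 20.0 kcal/mol for the barrier in electronic energy above the separated molecules at ωB97M-V/def2-TZVP//B3LYP-D3(BJ)/def2-SVP in the gas phase lies 1.8 kcal/mol over the calculated value and counts as a hit. The product side comes out as a -46.1 kcal/mol reaction energy in electronic energy between the separate, relaxed molecules of the two sides at ωB97M-V/def2-TZVP//B3LYP-D3(BJ)/def2-SVP in the gas phase. The blind forecast of -26.0 kcal/mol for the reaction energy in electronic energy between the separate, relaxed molecules of the two sides at ωB97M-V/def2-TZVP//B3LYP-D3(BJ)/def2-SVP in the gas phase lies 20.1 kcal/mol over the calculated value.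

Next, change the kind of energy and keep the zero. As a start, going from electronic energy to electronic energy with zero-point energy at B3LYP-D3(BJ)/def2-SVP in the gas phase raises the barrier, counted from the separated molecules, by 1.3 kcal/mol. Then going from electronic energy to enthalpy at B3LYP-D3(BJ)/def2-SVP in the gas phase moves the barrier, counted from the separated molecules, by 0.7 kcal/mol, which counts as about the same. The free energy of activation is the free energy of the transition state minus that of the chosen starting point, and it is the quantity that enters the rate. For this step going from electronic energy to free energy (harmonic, 1 atm) at B3LYP-D3(BJ)/def2-SVP in the gas phase raises the barrier, counted from the separated molecules, by 15.0 kcal/mol. With the low modes treated after Grimme, the same saddle point means a 33.7 kcal/mol barrier in free energy (low modes after Grimme, 1 atm) above the separated molecules at ωB97M-V/def2-TZVP//B3LYP-D3(BJ)/def2-SVP in the gas phase. Changing the standard state leaves a 31.8 kcal/mol barrier in free energy (low modes after Grimme, 1 M) above the separated molecules at ωB97M-V/def2-TZVP//B3LYP-D3(BJ)/def2-SVP in the gas phase.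

Finally, change the starting point of the count. From the complex, the calculation finds a 21.6 kcal/mol barrier in electronic energy above the complex of the two partners at ωB97M-V/def2-TZVP//B3LYP-D3(BJ)/def2-SVP in the gas phase. At the level of the geometry, counted from the complex of the two partners the barrier in electronic energy at B3LYP-D3(BJ)/def2-SVP in the gas phase is 5.9 kcal/mol higher than counted from the separated molecules. The depth of the complex is no sharp number here: in a double-zeta basis close partners borrow each other's basis functions, and that lowers both the complex and the transition state by a few kcal/mol against the separated molecules.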